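In `c1ccc(/[CH:3]=[CH:6]/[CH2:7][N:2]=[N+:1]=[N-:5])cc1>>c1ccc([C@H:3]([N:5]=[N+:1]=[N-:2])[CH:6]=[CH2:7])cc1`, the left-hand structure carries a phenyl ring on C3, which is doubly bonded to C6, and an azide chain on the methylene carbon C7. That chain is attached through N2, with N1 in the middle and N5 at its free end. On the right-hand side the phenyl ring still stands on C3, but C3 now also carries the azide chain, attached through N5, and C6 and C7 make up a terminal vinyl group. One bond forms and one breaks: N5-C3 forms and N2-C7 breaks. In the same step C6-C3 drops to a single bond and C7-C6 rises to a double bond. The step drawn here, read from left to right, is a [3,3]-sigmatropic shift of an allylic azide (Winstein rearrangement).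

The saddle point and the minima on both sides of it were optimised at B3LYP-D3(BJ)/def2-SVP, and every other level below is a single point on those structures. How high does the saddle point stand above the reactant, where does the product lie, and how far do these numbers differ from level to level? The level is B3LYP-D3(BJ)/def2-SVP in the gas phase and the energies are given in electronic energy, unless something else is named; a barrier is counted from the reactant at its lowest located minimum. For the climb from `[N-]=[N+]=NC/C=C/c1ccccc1` to the saddle point, the calculation finds a barrier of 25.2 kcal/mol in electronic energy above the reactant at its lowest located minimum at B3LYP-D3(BJ)/def2-SVP in the gas phase. The step from reactant to product has a reaction energy in electronic energy between the separate, relaxed molecules of the two sides at B3LYP-D3(BJ)/def2-SVP in the gas phase that comes to 4.1 kcal/mol.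

The remaining levels can be taken one basis set and one functional after another. The first single point keeps the basis set of the optimisation and comes out with a barrier of 28.0 kcal/mol in electronic energy above the reactant at its lowest located minimum at B3LYP/def2-SVP//B3LYP-D3(BJ)/def2-SVP in the gas phase and a reaction energy in electronic energy between the separate, relaxed molecules of the two sides at B3LYP/def2-SVP//B3LYP-D3(BJ)/def2-SVP in the gas phase that comes to 6.0 kcal/mol. Set against B3LYP-D3(BJ)/def2-SVP, B3LYP/def2-SVP//B3LYP-D3(BJ)/def2-SVP raises the barrier, counted from the reactant at its lowest located minimum, by 2.8 kcal/mol, both in electronic energy in the gas phase. Another basis set comes next, with a barrier of 25.1 kcal/mol in electronic energy above the reactant at its lowest located minimum at B3LYP/6-31G(d)//B3LYP-D3(BJ)/def2-SVP in the gas phase and a reaction energy in electronic energy between the separate, relaxed molecules of the two sides at B3LYP/6-31G(d)//B3LYP-D3(BJ)/def2-SVP in the gas phase that comes to 6.5 kcal/mol. Set against B3LYP-D3(BJ)/def2-SVP, B3LYP/6-31G(d)//B3LYP-D3(BJ)/def2-SVP moves the barrier, counted from the reactant at its lowest located minimum, by 0.1 kcal/mol, which counts as about the same, both in electronic energy in the gas phase.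

Functional and basis set both differ at the next level, which delivers a barrier of 26.6 kcal/mol in electronic energy above the reactant at its lowest located minimum at PBE0-D3(BJ)/def2-TZVP//B3LYP-D3(BJ)/def2-SVP in the gas phase and a reaction energy in electronic energy between the separate, relaxed molecules of the two sides at PBE0-D3(BJ)/def2-TZVP//B3LYP-D3(BJ)/def2-SVP in the gas phase that comes to 4.4 kcal/mol. Set against B3LYP-D3(BJ)/def2-SVP, PBE0-D3(BJ)/def2-TZVP//B3LYP-D3(BJ)/def2-SVP raises the barrier, counted from the reactant at its lowest located minimum, by 1.4 kcal/mol, both in electronic energy in the gas phase. The last two levels keep that basis set, and each brings a functional of its own. The calculation at the first of them has a barrier of 27.9 kcal/mol in electronic energy above the reactant at its lowest located minimum at ωB97M-V/def2-TZVP//B3LYP-D3(BJ)/def2-SVP in the gas phase and a reaction energy in electronic energy between the separate, relaxed molecules of the two sides at ωB97M-V/def2-TZVP//B3LYP-D3(BJ)/def2-SVP in the gas phase that comes to 2.4 kcal/mol. Set against B3LYP-D3(BJ)/def2-SVP, ωB97M-V/def2-TZVP//B3LYP-D3(BJ)/def2-SVP raises the barrier, counted from the reactant at its lowest located minimum, by 2.7 kcal/mol, both in electronic energy in the gas phase. The second of them comes out with a barrier of 29.7 kcal/mol in electronic energy above the reactant at its lowest located minimum at ωB97X-D/def2-TZVP//B3LYP-D3(BJ)/def2-SVP in the gas phase and a reaction energy in electronic energy between the separate, relaxed molecules of the two sides at ωB97X-D/def2-TZVP//B3LYP-D3(BJ)/def2-SVP in the gas phase that comes to 3.6 kcal/mol. Set against B3LYP-D3(BJ)/def2-SVP, ωB97X-D/def2-TZVP//B3LYP-D3(BJ)/def2-SVP raises the barrier, counted from the reactant at its lowest located minimum, by 4.5 kcal/mol, both in electronic energy in the gas phase.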